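`COC(=O)C[S@@:7](=O)[O:1][CH2:3][CH:4]=[CH2:2]`

I start with the atoms. The sulfur S7 carries three groups: an oxo oxygen, a methylene that leads on to the methyl ester group, and O1. O1 carries the allyl chain. C3 is the methylene on oxygen, C4 is the middle carbon, and C2 is the terminal carbon of the double bond.

Here is the step: `COC(=O)C[S@@:7](=O)[O:1][CH2:3][CH:4]=[CH2:2]>>COC(=O)C[S@:7](=O)([CH2:2][CH:4]=[CH2:3])=[O:1]`. As drawn, from left to right, this step is a [2,3] rearrangement of an allyl sulfinate to an allyl sulfone.

I read the two sides against each other. C2-S7 forms. C3-O1 breaks. C4-C3 rises to a double bond. C2-C4 drops to a single bond. O1-S7 rises to a double bond. So the allyl chain leaves oxygen by one end and arrives on sulfur by its other end. At the saddle point the reacting atoms S7, O1, C3, C4 and C2 form a ring of five atoms.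

The saddle point and the minima on both sides were optimised at B3LYP-D3(BJ)/def2-SVP. Every other level here is a single point on those structures. Three questions stand open. How high is the barrier? What is the reaction energy? How far do these numbers differ from level to level?

I need a convention before any energy. What follows is electronic energy at B3LYP-D3(BJ)/def2-SVP in the gas phase wherever nothing else is named, with each barrier counted from the reactant at its lowest located minimum. The step has to pass a 35.4 kcal/mol barrier in electronic energy above the reactant at its lowest located minimum at B3LYP-D3(BJ)/def2-SVP in the gas phase. Between its two ends lies a reaction energy in electronic energy between the separate, relaxed molecules of the two sides at B3LYP-D3(BJ)/def2-SVP in the gas phase that comes to 4.1 kcal/mol. I hold these two numbers as my reference.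

The basis set stays the same for my next stop, PBE0-D3(BJ)/def2-SVP. This single point gives a 36.8 kcal/mol barrier in electronic energy above the reactant at its lowest located minimum at PBE0-D3(BJ)/def2-SVP//B3LYP-D3(BJ)/def2-SVP in the gas phase. Set against B3LYP-D3(BJ)/def2-SVP, PBE0-D3(BJ)/def2-SVP//B3LYP-D3(BJ)/def2-SVP raises the barrier, counted from the reactant at its lowest located minimum, by 1.4 kcal/mol, both in electronic energy in the gas phase. For the two ends I write down a reaction energy in electronic energy between the separate, relaxed molecules of the two sides at PBE0-D3(BJ)/def2-SVP//B3LYP-D3(BJ)/def2-SVP in the gas phase that comes to -0.2 kcal/mol.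

Two levels remain, and they share a basis set. I go to ωB97M-V/def2-TZVP. The saddle point there comes with a 35.6 kcal/mol barrier in electronic energy above the reactant at its lowest located minimum at ωB97M-V/def2-TZVP//B3LYP-D3(BJ)/def2-SVP in the gas phase. Set against B3LYP-D3(BJ)/def2-SVP, ωB97M-V/def2-TZVP//B3LYP-D3(BJ)/def2-SVP moves the barrier, counted from the reactant at its lowest located minimum, by 0.2 kcal/mol, which counts as about the same, both in electronic energy in the gas phase. The two ends come with a reaction energy in electronic energy between the separate, relaxed molecules of the two sides at ωB97M-V/def2-TZVP//B3LYP-D3(BJ)/def2-SVP in the gas phase that comes to -10.7 kcal/mol.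

One level is left, ωB97X-D/def2-TZVP. I enter a 34.8 kcal/mol barrier in electronic energy above the reactant at its lowest located minimum at ωB97X-D/def2-TZVP//B3LYP-D3(BJ)/def2-SVP in the gas phase. Set against B3LYP-D3(BJ)/def2-SVP, ωB97X-D/def2-TZVP//B3LYP-D3(BJ)/def2-SVP moves the barrier, counted from the reactant at its lowest located minimum, by 0.6 kcal/mol, which counts as about the same, both in electronic energy in the gas phase. The last entry for the two ends is a reaction energy in electronic energy between the separate, relaxed molecules of the two sides at ωB97X-D/def2-TZVP//B3LYP-D3(BJ)/def2-SVP in the gas phase that comes to -12.7 kcal/mol.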